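For the step drawn below, how far and which way does the barrier differ between two kinds of calculation on one set of geometries, how does the step stand among its class, and what allowance does a next step of the class need?

The groups on and next to the reacting atoms can be read from the reaction as drawn: `O=[C:4]1[CH2:5][C@:3](c2ccccn2)(C(F)(F)F)[O:9]1>>O=[C:4]=[O:9].FC(F)(F)[C:3](c1ccccn1)=[CH2:5]`. As drawn, from left to right, this step is a loss of carbon dioxide from a beta-lactone ([2+2] cycloreversion to an alkene).

C3 is a quaternary carbon: it bears a trifluoromethyl group and a pyridine ring, joined through the ring carbon next to the nitrogen, and its other two bonds run to C5 and O9. With four different substituents, C3 is the one stereocentre of the reactant. C5 is a methylene carbon with two hydrogens, bonded to C3 and C4. C4 is the carbonyl carbon, double-bonded to its exocyclic oxygen and single-bonded to C5 and O9. O9 is the ring oxygen, bonded to C3 and C4. The lactone ring of the reactant has four members, one oxygen and three carbons.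

Two bonds break, C5-C4 and C3-O9, and these two ring bonds share no atom. The remaining two ring bonds stay in place: C5-C3 rises to a double bond, and O9-C4 rises to a double bond. One molecule becomes two. C4 now bears two double bonds to oxygen, in `O=C=O`. C3 and C5 are now the two ends of the new alkene double bond in `[CH2:5]=[C:3](c1ccccn1)C(F)(F)F`, where C3 is a stereocentre no longer and C5 is a methylene end.

Electronic energies in the gas phase, barriers from the reactant at its lowest located minimum; both levels on geometries from B3LYP-D3(BJ)/def2-SVP. From B3LYP/def2-SVP to B3LYP-D3(BJ)/def2-SVP this step's barrier goes from 39.4 kcal/mol to 38.6 kcal/mol: by -0.8 kcal/mol. Of its class 166 steps are computed alike: for them that move has a median of -0.8 kcal/mol, and eight of ten lie between -1.3 kcal/mol and -0.5 kcal/mol: this step lies inside that span. In eight of ten or more of these steps the class's median, added to the barrier at B3LYP/def2-SVP, gave the barrier at B3LYP-D3(BJ)/def2-SVP to within 0.5 kcal/mol: on a next step of the class computed alike allow for that much. For this step too the sum came within the allowance: 38.6 kcal/mol, 0.0 kcal/mol from its barrier at B3LYP-D3(BJ)/def2-SVP. This step's barrier is better taken from ωB97M-V/def2-TZVP, which on the same geometries gives 47.1 kcal/mol.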